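Student: If I look at `C#CC(N)=C(N)N` and imagine its central double bond coming apart, how high is the barrier, and what does the transition state look like?

Tutor: Let me begin with what a forecaster thought who saw only the drawn structures and no number. The forecaster pictured the step as one event, the stretching of a single strong bond until the two ends part as carbene-like fragments. It reasoned that the end with two amino groups would be cheap to release, and that the end with one amino group and the ethynyl group would be less well supported. The forecaster argued that two such fragments should recombine with no barrier of their own, so the climb should coincide closely with the reaction energy. From this it inferred that the transition state should be late, and that the breaking bond should already be long there. For the height, the forecaster assumed that the amino groups on both ends would have weakened the double bond, so the price should lie under that of a plain alkene.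

Now read the structures yourself. The labelled reaction is `C#C[C:5](=[C:7](N)[NH2:2])[NH2:6]>>N[C-:7]=[NH2+:2].C#C[C-:5]=[NH2+:6]`. C7 bears two amino groups, one of them with N2. C5 bears the amino group with N6 and the ethynyl group. As drawn, C7-C5 breaks, and nothing forms. The products `N[C-]=[NH2+]` and `C#C[C-]=[NH2+]` are each drawn with a negative carbon beside a positive nitrogen, so each fragment is neutral as a whole.

The geometry comes next. The optimised starting structure has a C7-C5 distance of 1.38 Å at the reactant end of the path, and the saddle point has a C7-C5 distance of 2.47 Å at the transition state. On that length, the forecast of 2.45 Å for C7-C5 is 0.02 Å shorter than the calculated value and counts as a hit. The saddle point carries a single imaginary frequency of 585i cm-1, and the path has a single stage.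

What is left of the bond at that separation? A word on definitions: charges are IAO charges and bond orders are Wiberg bond orders in the IAO basis. The calculation finds C7-C5 with a bond order of 0.30 at the transition state. The two carbon-nitrogen bonds beside it appear as C7-N2 with a bond order of 1.53 and C5-N6 with a bond order of 1.39. The charges can be read in pairs, each atom at the two places. On the diamino side there is C7 with a charge of 0.25 e at the reactant end of the path and then C7 with a charge of 0.00 e at the transition state. On the ethynyl side there is C5 with a charge of -0.09 e at the reactant end of the path and then C5 with a charge of -0.22 e at the transition state. In terms of progress, C7-C5 has covered 80% of the way to its product bond order. As to where the saddle point lies along the path, the blind forecast that the transition state would be late holds: the transition state is late.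

That leaves the energies, and a convention is needed for them: unless something else is named, an energy here is an electronic energy at B3LYP-D3(BJ)/def2-SVP in the gas phase, and a barrier is counted from the minimum at the reactant end of the path. Between the two ends, the computed path shows a 68.3 kcal/mol reaction energy in electronic energy between the minima at the two ends of the path at B3LYP-D3(BJ)/def2-SVP in the gas phase. The climb to the saddle point comes out as a 109.4 kcal/mol barrier in electronic energy above the minimum at the reactant end of the path at B3LYP-D3(BJ)/def2-SVP in the gas phase. At this level the climb lies well above the reaction energy, so the guess that the fragments would recombine with no barrier does not hold on this path. The blind forecast of 62.0 kcal/mol for the barrier in electronic energy above the minimum at the reactant end of the path at B3LYP-D3(BJ)/def2-SVP in the gas phase lies 47.4 kcal/mol under the calculated value. This step's barrier is better taken from ωB97M-V/def2-TZVP, which on the same geometries gives 116.7 kcal/mol.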